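What changes, atom by atom, between the two sides of this step?

Begin with the groups on the reacting atoms, as drawn in `[CH:7]#[N+:4][S-:2].CC(C)[C:9]1=[CH:3]CCC1>>CC(C)[C@@:9]12CCC[C@@H:3]1[CH:7]=[N:4][S:2]2`.

As drawn, from left to right, this step is a 1,3-dipolar cycloaddition of a nitrile sulfide to an alkene.

On the left, C7 carries one hydrogen and a triple bond to N4. N4 bears a positive formal charge and is bonded to S2, which bears a negative formal charge. This molecule is the nitrile sulfide. Its partner is a cyclopentene, a five-membered carbon ring whose double bond joins C9 to C3. C9 carries an isopropyl group and a ring methylene, and C3 carries one hydrogen and a ring methylene.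

On the right stands one molecule, a bicycle. Two bonds form: C7-C3 joins the nitrile carbon to the ring carbon that bears the hydrogen, and S2-C9 joins the sulfur to the ring carbon that bears the isopropyl group. No link between two atoms is gone. C3-C9 drops to a single bond, and C7-N4 is a double bond on the product side. The product shows no formal charges. S2, C9, C3, C7 and N4 make up a new five-membered ring, which shares C3-C9 with the carbon ring. C9 and C3 are drawn as stereocentres with a defined configuration.

One set of geometries, optimised at B3LYP-D3(BJ)/def2-SVP, serves both levels; each reaction energy is taken between the separate, relaxed molecules of the two sides; electronic energies in the gas phase are used throughout.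

From B3LYP-D3(BJ)/def2-SVP to B3LYP-D3(BJ)/def2-TZVP this step's reaction energy goes from -47.6 kcal/mol to -44.3 kcal/mol, a shift of +3.3 kcal/mol.

Over 792 counted steps of this class, the shift has a median of +3.6 kcal/mol, eight of ten from +2.7 kcal/mol to +4.7 kcal/mol; this step, one of those counted, lies inside that span.

On a further step of the class, its reaction energy at B3LYP-D3(BJ)/def2-SVP plus 3.6 kcal/mol stands for the one at B3LYP-D3(BJ)/def2-TZVP; 1.1 kcal/mol is the margin, that span's farthest reach from its median; the margin tells how well the one level can stand in for the other in this class, not how accurate either is.

Worked on this step, -47.6 kcal/mol plus 3.6 kcal/mol makes -44.0 kcal/mol; the value computed at B3LYP-D3(BJ)/def2-TZVP is -44.3 kcal/mol; the two values lie 0.3 kcal/mol apart, inside the margin. This step's reaction energy is better taken from ωB97M-V/def2-TZVP, which on the same geometries gives -53.9 kcal/mol.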